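Let us look at one molecule together before anything is done to it. The first structure is `C[C-]=[N+]=C(O)CC`, and with its labels it reads `C[C-:4]=[N+:7]=[C:6]([OH:8])[CH2:5][CH3:2]`. Read it from the left with me. A methyl group sits on C4. C4 carries a formal negative charge and is drawn with a double bond to N7. N7 carries the formal positive charge and is drawn with a double bond of its own to C6. The two formal charges sit on neighbouring atoms, and the molecule as a whole is neutral. What hangs on C6? It bears the hydroxyl group, whose oxygen is O8, and an ethyl group, whose methylene carbon is C5 and whose methyl carbon is C2. The whole thing is an open chain of atoms.

The labels are carried from one step into the next, so that an atom has one label throughout. Where a molecule has several like atoms, which of them gets the label is our convention, no finding. From the first structure to the last, by the labels: C2-C4 and C4-O8 are there at the end and were not at the start; C2-C5 and C6-O8 were there at the start and are not at the end.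

Which of these changes belongs to which step? What molecule stands between the two steps? How high is each barrier, and how far has each bond come at its saddle point?

Take the first step. In step 1 C2-C4 forms and C2-C5 breaks. What does that look like in the drawings? In the reactant the methyl carbon C2 is bonded to C5; in the product it is bonded to C4. That gives `C=C(O)N=C(C)C`, with labels `C[C:4](=[N:7][C:6]([OH:8])=[CH2:5])[CH3:2]`. Now read off what has changed. C4 holds two methyl groups and is drawn with a double bond to N7, and the formal charges on both atoms are gone. C5 has become a terminal methylene carbon. C6-C5 rises to a double bond, and C6-N7 drops to a single bond. Where is the hydroxyl group? A look at the labels tells you that O8 sits on C6 in this product.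

You will want energies now, and they need their ground rules. A barrier counts from the molecule before its step, optimised on its own, and stands, like every energy here, at B3LYP-D3/TZVP in the gas phase; all are electronic energies, without zero-point or thermal corrections. A trained classifier tied each saddle point to its reaction in the RGD1 data set, which reports no path followed from any of them at a DFT level; the energies, at B3LYP-D3/TZVP, are the set's own; bond orders and charges are ours, at B3LYP-D3(BJ)/def2-SVP on its geometries.

How high is the barrier? The calculation gives a barrier of 56.8 kcal/mol for step 1. And how do the two sides compare? Beside the barrier stands a reaction energy of -29.0 kcal/mol for step 1. The way back has a reverse barrier of 85.8 kcal/mol for step 1.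

Now turn to the picture at the saddle point. A note on terms comes with it: bond orders are Wiberg bond orders in the IAO basis and charges are IAO charges, at B3LYP-D3(BJ)/def2-SVP on the data set's geometries. How far is C2 from each of its two partners there? The optimised structure has lengths of 2.37 Å for C2-C4 and 2.15 Å for C2-C5 at the saddle point of step 1. In bond orders you find a C2-C4 bond order of 0.42 and a C2-C5 bond order of 0.49. What of the two bonds that only change their order? They show a C6-C5 bond order of 1.36 and a C6-N7 bond order of 1.30.

On to the second step. In step 2 C4-O8 forms and C6-O8 breaks. By its label, O8 is the oxygen of the hydroxyl group. In the reactant of this step it is bonded to C6; in the product it is bonded to C4. Which atoms take part at the saddle point? The reacting atoms C4, N7, C6 and O8 form a ring of four atoms there. The product is `C=C=NC(C)(C)O`, with labels `C[C:4]([N:7]=[C:6]=[CH2:5])([OH:8])[CH3:2]`. Read it as you read the others. C4 has four single bonds as drawn: to two methyl groups, to the hydroxyl oxygen O8 and to N7. C4-N7 drops to a single bond, and C6-N7 rises to a double bond. C6 has drawn double bonds on both sides, one to N7 and one to the methylene carbon C5. As drawn, this molecule too is an open chain of atoms.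

How high is the barrier this time? For this step the computed value is a barrier of 58.1 kcal/mol for step 2. Next to it comes a reaction energy of 9.1 kcal/mol for step 2. In the reverse direction there is a reverse barrier of 49.0 kcal/mol for step 2.

And the oxygen at the saddle point, how far is it from each carbon? The geometry shows lengths of 1.75 Å for C4-O8 and 1.66 Å for C6-O8 at the saddle point of step 2. The bond orders that go with these are a C4-O8 bond order of 0.57 and a C6-O8 bond order of 0.63. The two bonds to nitrogen have a C4-N7 bond order of 1.14 and a C6-N7 bond order of 1.47.

What does the energy profile look like when the two steps are laid end to end?

The data set computed each step by itself, as a separate entry. Laying them end to end is our doing: one entry's product is the next entry's reactant, and its energies in the two entries agree within 0.05 kcal/mol. Nothing in the numbers says that a molecule would take this road.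

With that said, put the two barriers side by side: step 2's barrier, 58.1 kcal/mol, is the largest, but step 1's, 56.8 kcal/mol, lies within 3.0 kcal/mol of it: no step of this chain is called the slowest. On the last structure: the end of this chain lies 19.9 kcal/mol below the starting molecule. On the top of the chain: the saddle point of step 1, 56.8 kcal/mol above the starting molecule, is the highest point of this chain. Then comes the rise: the largest rise of this chain, 58.1 kcal/mol, runs from the product of step 1 to the saddle point of step 2. And here is the bookkeeping for step 2: the product of step 1 lies 29.0 kcal/mol below the starting molecule; step 2's barrier is 58.1 kcal/mol; so its saddle point lies 29.1 kcal/mol above the starting molecule.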